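The step `CC[C:7](=O)[CH2:4][CH:5](O)O>>O[C:5](O)=[CH2:4].CC[CH:7]=O` has to make C7-H5 and to break C5-H5 and C4-C7: what happens at these atoms, and what is to be allowed for on the barrier of a next step of its class? In this step a carbon-hydrogen bond forms, a carbon-carbon bond breaks, a carbon-hydrogen bond breaks and a carbon-carbon single bond becomes a double bond; the steps of its class, steps that start from one molecule, taken from two public data sets and computed anew, all share this pattern of bonds between the same elements. In the steps of one class the same bonds change and the same ones share an atom; the members have at most 10 non-hydrogen atoms. The reactant `CC[C:7](=O)[CH2:4][CH:5](O)O` is one open chain. Its ketone carbon C7 bears an ethyl group and the carbonyl oxygen, and it is joined through C4-C7 to the methylene carbon C4. C4 is in turn bonded to C5, and C5 bears two hydroxyl groups and the hydrogen H5. H5 passes from C5 to C7: C5-H5 breaks and C7-H5 forms in the same step. C4-C7 breaks as well, which cuts the chain into two molecules between the methylene carbon and the ketone carbon. C5-C4 rises to a double bond. At the saddle point C7, H5, C5 and C4 make up a ring of four atoms. The new molecules are `[CH2:4]=[C:5](O)O`, an alkene with both hydroxyl groups on C5, and `CC[CH:7]=O`, an aldehyde with the former H5 on C7. Counted from the minimum at the reactant end of the path: electronic energies, gas phase, geometries from B3LYP-D3(BJ)/def2-SVP throughout. This step's barrier reads 71.4 kcal/mol at B3LYP/def2-SVP and 70.4 kcal/mol at B3LYP-D3(BJ)/def2-SVP, a move by -1.0 kcal/mol. Its class, 309 steps computed alike, has a median of -0.2 kcal/mol for that change, with eight of ten from -0.6 kcal/mol to +0.3 kcal/mol: this step lies under the lower end of that span. The class's median move is small, -0.2 kcal/mol, so it is the allowance that counts; for a next step of this class computed alike, add the class's median to its barrier at B3LYP/def2-SVP and allow 0.5 kcal/mol either way for the barrier at B3LYP-D3(BJ)/def2-SVP: it held in eight of ten or more of these steps. Left as it stands, this step's 71.4 kcal/mol at B3LYP/def2-SVP lies 1.0 kcal/mol from its barrier at B3LYP-D3(BJ)/def2-SVP; the class's median added gives a sum of 71.2 kcal/mol, 0.8 kcal/mol away: outside the allowance. The 309 steps counted include this step.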